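Question: how does the step `C[N:1]([C:7](c1ccc(Br)cc1)=[O:6])[SiH:9](C)C>>C/[N:1]=[C:7](\c1ccc(Br)cc1)[O:6][SiH:9](C)C` run, from the bonds that change to the height of its barrier?

On the left, N1 carries three groups: a methyl group, the silicon Si9 and the carbonyl carbon C7. Si9 itself bears two methyl groups and one hydrogen. C7 is double-bonded to O6 and carries a para-bromophenyl ring. On the right, Si9 sits on O6, N1 keeps its methyl group and C7 keeps the ring. So Si9-O6 forms and Si9-N1 breaks, while N1-C7 rises to a double bond and C7-O6 drops to a single bond.

As drawn, from left to right, this step is a 1,3-shift of a silyl group from nitrogen to oxygen.

The forecaster reasoned that the changes would run through one cyclic arrangement of N1, C7, O6 and Si9. It concluded that there would be one transition state and no intermediate. The forecaster argued that silicon would readily expand to five coordination. It expected O6 to begin bonding to Si9 while Si9-N1 stayed largely intact, so that the silicon-oxygen interaction would develop first and the silicon-nitrogen bond would lengthen only then. The forecaster reasoned that the stronger bond from silicon to oxygen would be offset by the loss of delocalisation in the amide. It concluded that the two ends should be close in energy, and that the transition state should sit near the middle of the path. The forecaster judged that the migration would be thermally accessible but not fast at room temperature.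

Two conventions govern the numbers. For the path, unless something else is named, an energy here is an electronic energy at B3LYP-D3(BJ)/def2-SVP in the gas phase, and a barrier is counted from the minimum at the reactant end of the path. For the bonds, bond orders are Wiberg bond orders in the IAO basis.

Take Si9 with its bonds to O6 and N1: 24% into the stretch of the path in which the bonds change, the electronic energy at B3LYP-D3(BJ)/def2-SVP in the gas phase stands at 11.4 kcal/mol above the minimum at the reactant end of the path; Si9-O6 is 2.21 Å long (bond order 0.22), Si9-N1 is 1.89 Å long (0.64).

Where does the transition state lie? The transition state comes at 42% of the stretch of the path in which the bonds change. The blind forecast that the transition state would be central holds: judged by how far the bond changes have come at the transition state, 48% on average (under 40% early, over 60% late), the transition state is central; the per cent of the stretch says where it lies on the way, which is another measure.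

How high is that transition state? The calculation gives a barrier in electronic energy above the minimum at the reactant end of the path at ωB97M-V/def2-TZVP//B3LYP-D3(BJ)/def2-SVP in the gas phase that comes to 12.7 kcal/mol. On the path itself the calculation has a barrier in electronic energy above the minimum at the reactant end of the path at B3LYP-D3(BJ)/def2-SVP in the gas phase that comes to 14.2 kcal/mol. The blind forecast of 24.0 kcal/mol for the barrier in electronic energy above the minimum at the reactant end of the path at B3LYP-D3(BJ)/def2-SVP in the gas phase was 9.8 kcal/mol too high.

Do Si9-O6 and Si9-N1 change together or one after the other? Si9-O6 is half changed at 39% of the stretch of the path in which the bonds change, and Si9-N1 is half changed at 48% of that stretch. The blind forecast that Si9-O6 would change before Si9-N1 along the path has the numbers leaning in its favour: they put Si9-O6 ahead, though not by enough on every measure for a firm call.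

On the form of the profile, the forecast that the path would run in one stage holds: the path has a single stage.

Back at Si9 and its two bonds, 99% into the stretch of the path in which the bonds change, the electronic energy at B3LYP-D3(BJ)/def2-SVP in the gas phase stands at 5.6 kcal/mol above the minimum at the reactant end of the path; Si9-O6 is 1.75 Å long (bond order 0.68), Si9-N1 is 2.63 Å long (0.09). At 99% of that stretch the path is not yet at its end: the energy there lies 2.3 kcal/mol above the minimum at the product end of the path. The step carries a reaction energy of 3.3 kcal/mol in electronic energy between the minima at the two ends of the path at B3LYP-D3(BJ)/def2-SVP in the gas phase.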